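How far apart do two calculations put the barrier of this step, and what do I allow for on a next step of its class?

Start from the reaction as drawn: `[CH:7]#[N+:4][NH-:1].COC(=O)[C:5]#[C:9]C(F)(F)F>>COC(=O)[c:5]1[nH:1][n:4][cH:7][c:9]1C(F)(F)F`. As drawn, from left to right, this step is a 1,3-dipolar cycloaddition of a nitrile imine to an alkyne.

Look first at what sits on the reacting atoms. In `[CH:7]#[N+:4][NH-:1]`, C7 carries one hydrogen and a triple bond to N4. N4 bears the formal positive charge and has no substituent of its own. It is bonded to N1, which holds the formal negative charge and one hydrogen. That gives a row of three atoms, C7, N4 and N1, with a hydrogen on each end atom.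

The partner, `COC(=O)[C:5]#[C:9]C(F)(F)F`, has a carbon-carbon triple bond between C5 and C9, with a different group on each carbon. C5 carries a methyl ester group, joined through its carbonyl carbon. C9 carries a trifluoromethyl group. Neither alkyne carbon bears a hydrogen.

Which atoms meet? The labels pair the two ends of the row with the two alkyne carbons. Two bonds form, C7-C9 and N1-C5. C7, the end of the row that is carbon, thus joins C9, the alkyne carbon with the trifluoromethyl group, and N1, the end of the row that is nitrogen, joins C5, the alkyne carbon with the ester group.

The product, `COC(=O)[c:5]1[nH:1][n:4][cH:7][c:9]1C(F)(F)F`, holds a new ring of five atoms, and neither C7-N4 nor C9-C5 remains a triple bond in it. In that ring, C7 and N1 each keep their hydrogen, C5 keeps the ester group, C9 keeps the trifluoromethyl group, and the formal charges of N4 and N1 are gone.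

The geometries come from B3LYP-D3(BJ)/def2-SVP; the barriers, electronic energies in the gas phase, count from the complex of the two partners. Counted from the separated molecules this step's barrier at B3LYP-D3(BJ)/def2-SVP is negative, -3.0 kcal/mol: the two first bind to a complex 7.9 kcal/mol below them, and the saddle point still lies below where they started; so the barriers here count from that complex. The depth of the complex is no sharp number here: in a double-zeta basis close partners borrow each other's basis functions, and that lowers both the complex and the transition state by a few kcal/mol against the separated molecules. This step's barrier reads 4.9 kcal/mol at B3LYP-D3(BJ)/def2-SVP and 5.1 kcal/mol at B3LYP-D3(BJ)/def2-TZVP, a move by +0.2 kcal/mol. The class's own record, 153 steps computed alike: a median move of +0.8 kcal/mol, eight of ten from 0.0 kcal/mol to +1.3 kcal/mol: this step lies inside that span. The barrier at B3LYP-D3(BJ)/def2-SVP with the class's median added came within 0.8 kcal/mol of the barrier at B3LYP-D3(BJ)/def2-TZVP in eight of ten or more of these steps: allow for as much on a next step of the class. For this step too the sum came within the allowance: 5.7 kcal/mol, 0.6 kcal/mol from its barrier at B3LYP-D3(BJ)/def2-TZVP; with nothing added the two barriers lie 0.2 kcal/mol apart; this step is one of the 153 steps counted.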